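How high is the barrier in this step, and what do the changing bonds look like at the transition state?

Let us begin with what the forecaster could see. It could see the drawn structures and which bonds change, and it could see no calculated number. Here is the step: `O=c1c(-c2[nH]c3c(c2[C@]([NH+:6]2CCCC2)(OCC(F)(F)F)[O-:3])cccc3)cc2c(o1)ccc(c2)Cl.[O:9]=[c:5]1[nH:1]cccc1>>c1(ccc2oc(c(-c3c(c4ccccc4[nH]3)[C@]([OH:3])([N:6]3CCCC3)OCC(F)(F)F)cc2c1)=O)Cl.c1ccc[c:5]([OH:9])[n:1]1`. The change drawn is a proton relay by way of 2-pyridone that turns a zwitterionic tetrahedral adduct into the neutral form.

Read the structures with care. In the substrate, one carbon bears the trifluoroethoxy group, O3 with a formal negative charge, and N6 of a pyrrolidine ring with a formal positive charge and H6. In the pyridone, H1 sits on N1, and O9 is the carbonyl oxygen on C5. Across the step, O3-H1 and H6-O9 form, while N6-H6 and N1-H1 break.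

The forecaster judged the charge-separated adduct to be a poor species in the gas phase. It reasoned that neutralising the charges should be strongly downhill, even after the cost of tautomerising the pyridone. The forecaster inferred its barrier from that drive and from partners pre-organised for the transfer. The forecaster expected O3-H1 to be partly formed and advanced at the saddle point, because O3 should be very basic. It expected N6-H6 to be stretched, with H6 closer to N6 than to O9, since O9 should become basic only as N1 loses H1.

Now to the energy.

OrbMol v2 (a neural network potential) supplied the energies and geometries. Values are gas-phase electronic energy, counted from the minimum at the start of the path; at the reactant end the molecules form a single complex.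

This step has a 4.3 kcal/mol barrier, and the blind forecast of 4.0 kcal/mol for the barrier turned out 0.3 kcal/mol too low. The same step comes with a -0.7 kcal/mol reaction energy, from the first minimum to the last, with the products still together as one complex. At this level, and between these two minima, the step is less downhill than the forecaster expected. Just one starting arrangement and conformer of the partners was followed.

Now the geometry, one bond at a time. Bond orders are Wiberg values, taken from GFN2-xTB.

Begin with O3-H1, one of the two bonds that form. The optimised structure shows O3-H1 measuring 1.15 Å at the saddle point, and the forecast of 1.18 Å for O3-H1 lay 0.03 Å too long. That bond carries an O3-H1 bond order of 0.49, alongside O3-H1 measuring 0.99 Å at the end of the path.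

Turn now to N1-H1, the bond that gives up H1. For this bond one finds N1-H1 measuring 1.05 Å at the start of the path, against N1-H1 measuring 1.34 Å at the saddle point. The calculation assigns it an N1-H1 bond order of 0.37.

H6-O9 is the other bond that forms. Its computed values are H6-O9 measuring 1.55 Å at the transition state and an H6-O9 bond order of 0.16, beside H6-O9 measuring 1.01 Å at the product end of the path. O9 is bonded to C5, and that bond has an O9-C5 bond order of 1.41 at the transition state.

That leaves N6-H6, the bond that breaks at the pyrrolidine nitrogen. The bond carries an N6-H6 bond order of 0.74. Its lengths in the calculation are N6-H6 measuring 1.04 Å at the reactant end and N6-H6 measuring 1.08 Å in the transition state. The guess of 1.22 Å for N6-H6 turned out 0.14 Å too long. The potential imitates ωB97M-V/def2-TZVPD. A shift fitted to DFT on related steps lowered the energy of the saddle point by three tenths of a kcal/mol. The electronic energies contain no zero-point energy, and a hydrogen moves in this step.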